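Start with the bonds, as drawn: `CCC[C:9]1=[CH:5][C:3](=O)[C@H:2]1OC>>CCC/[C:9]([CH:5]=[C:3]=O)=[CH:2]\OC`. C3-C2 breaks, and it is the one bond in the drawing that is lost outright. C5-C9 drops to a single bond. C3-C5 rises to a double bond. C9-C2 rises to a double bond as well. C3 keeps its oxygen and ends up with double bonds on both sides, one to C5 and one to that oxygen. The methoxy group stays on C2, and the propyl chain stays on C9. The reactant holds a four-membered ring, and the product holds no ring at all.

As drawn, from left to right, this step is an electrocyclic ring opening of a cyclobutenone to a vinylketene.

For a chemist who plans to make or handle this compound, the plain question is how high the barrier is. A second question hides behind it: which barrier? One saddle point can be quoted as several numbers, all of them correct. Which kind of energy stands behind a quoted number, and how far does the number move from one kind to the next? And where does the step end, compared with where it started?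

Unless something else is named, barriers are counted from the reactant at its lowest located minimum and given in electronic energy, in the gas phase, at ωB97M-V/def2-TZVP//B3LYP-D3(BJ)/def2-SVP. On that footing, the step has a barrier that comes to 25.5 kcal/mol in electronic energy above the reactant at its lowest located minimum at ωB97M-V/def2-TZVP//B3LYP-D3(BJ)/def2-SVP in the gas phase.

Now the kinds of energy, one at a time. Zero-point energy comes in next, and with it the step has a barrier that comes to 23.7 kcal/mol in electronic energy with zero-point energy above the reactant at its lowest located minimum at ωB97M-V/def2-TZVP//B3LYP-D3(BJ)/def2-SVP in the gas phase. Put as a shift, going from electronic energy to electronic energy with zero-point energy at B3LYP-D3(BJ)/def2-SVP in the gas phase lowers the barrier, counted from the reactant at its lowest located minimum, by 1.8 kcal/mol.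

The enthalpy of activation is the heat the reactant has to take up, at constant pressure, to reach the saddle point. For this step the calculation reports a barrier that comes to 23.8 kcal/mol in enthalpy above the reactant at its lowest located minimum at ωB97M-V/def2-TZVP//B3LYP-D3(BJ)/def2-SVP in the gas phase. As a shift, going from electronic energy to enthalpy at B3LYP-D3(BJ)/def2-SVP in the gas phase lowers the barrier, counted from the reactant at its lowest located minimum, by 1.7 kcal/mol.

Free energy is the next kind, and the harmonic treatment gives a barrier that comes to 23.4 kcal/mol in free energy (harmonic, 1 atm) above the reactant at its lowest located minimum at ωB97M-V/def2-TZVP//B3LYP-D3(BJ)/def2-SVP in the gas phase. Going from electronic energy to free energy (harmonic, 1 atm) at B3LYP-D3(BJ)/def2-SVP in the gas phase lowers the barrier, counted from the reactant at its lowest located minimum, by 2.1 kcal/mol.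

The low modes can be handled another way, so the same saddle point gets a second free energy. The treatment after Grimme gives a barrier that comes to 23.6 kcal/mol in free energy (low modes after Grimme, 1 atm) above the reactant at its lowest located minimum at ωB97M-V/def2-TZVP//B3LYP-D3(BJ)/def2-SVP in the gas phase. Going from electronic energy to free energy (low modes after Grimme, 1 atm) at B3LYP-D3(BJ)/def2-SVP in the gas phase lowers the barrier, counted from the reactant at its lowest located minimum, by 1.9 kcal/mol.

The last choice is the standard state. With the harmonic treatment the step then has a barrier that comes to 23.4 kcal/mol in free energy (harmonic, 1 M) above the reactant at its lowest located minimum at ωB97M-V/def2-TZVP//B3LYP-D3(BJ)/def2-SVP in the gas phase. With the low modes after Grimme it has a barrier that comes to 23.6 kcal/mol in free energy (low modes after Grimme, 1 M) above the reactant at its lowest located minimum at ωB97M-V/def2-TZVP//B3LYP-D3(BJ)/def2-SVP in the gas phase.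

That leaves the far side of the saddle point. Where does the step lead?

The step has a 0.5 kcal/mol reaction energy in electronic energy between the minima at the two ends of the path at ωB97M-V/def2-TZVP//B3LYP-D3(BJ)/def2-SVP in the gas phase.

The step also shows a -2.5 kcal/mol reaction energy in electronic energy between the minima at the two ends of the path at B3LYP-D3(BJ)/def2-SVP in the gas phase.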